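Let us begin with what the forecaster has on the board: the structures, the bonds that change, the level, the medium and the question. What it lacks is any number from a calculation. Here is the step, left to right: `CC(C)C[CH2:9][CH2:1][O:4][CH:6]=[O:7]>>CC(C)C[CH:9]=[CH2:1].[O:4]=[CH:6][OH:7]`. As drawn, from left to right, this step is an ester pyrolysis (syn elimination of an acid from a carboxylic or carbonic ester).

We can read a good deal off the drawing. H9 leaves C9 and goes to the carbonyl oxygen O7, and the chain lets go of the ester oxygen O4. So H9-O7 forms, H9-C9 breaks and C1-O4 breaks. C9-C1 rises to a double bond, O4-C6 rises to a double bond, and C6-O7 drops to a single bond. An alkene and formic acid leave the board as two molecules.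

Now the forecaster's reasoning. The forecaster reasoned that nothing on C9 would acidify H9 and that O4 would be no especially good leaving group. It expected a barrier in the range of simple alkyl esters. It pictured C1-O4 as stretched at the transition state. It pictured the hydrogen between C9 and O7 at that point, close to the midpoint. The forecaster argued that the step should cost energy because one molecule would become two and a strong carbon-oxygen bond would be lost. It concluded that the transition state should be late rather than central, displaced toward products.

Now we turn to the calculation. In the optimised transition state the reacting atoms form a ring of six atoms. Along the path the bonds change in one stage.

We take the hydrogen next. It starts on carbon with H9-C9 measuring 1.10 Å at the reactant end of the path, and the optimised structure has H9-C9 measuring 1.31 Å at the transition state. On the oxygen side, the new bond ends with H9-O7 measuring 0.98 Å at the product end of the path, and the computed geometry has H9-O7 measuring 1.33 Å at the transition state. The forecast of 1.25 Å for H9-O7 was 0.08 Å too short, which counts as a hit.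

Then we look at the bond to the ester oxygen, where we write down C1-O4 measuring 1.44 Å at the reactant end of the path and C1-O4 measuring 2.02 Å at the transition state. The forecast of 2.05 Å for C1-O4 was 0.03 Å too long, which counts as a hit.

Energies come next, with one convention for the whole board: energies are given in electronic energy at PBE0-D3(BJ)/def2-SVP//B3LYP-D3(BJ)/def2-SVP in the gas phase, unless something else is named, and a barrier is counted from the minimum at the reactant end of the path. The calculation gives a reaction energy in electronic energy between the minima at the two ends of the path at PBE0-D3(BJ)/def2-SVP//B3LYP-D3(BJ)/def2-SVP in the gas phase that comes to 13.0 kcal/mol. For the climb itself we write a barrier of 48.9 kcal/mol in electronic energy above the minimum at the reactant end of the path at PBE0-D3(BJ)/def2-SVP//B3LYP-D3(BJ)/def2-SVP in the gas phase. The blind forecast of 46.0 kcal/mol for the barrier in electronic energy above the minimum at the reactant end of the path at PBE0-D3(BJ)/def2-SVP//B3LYP-D3(BJ)/def2-SVP in the gas phase was 2.9 kcal/mol too low.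

Let us fix the language for bonding: charges are IAO charges and bond orders are Wiberg bond orders in the IAO basis, at B3LYP-D3(BJ)/def2-SVP. Among the bonds that break, the bond order of C1-O4 at the transition state, 0.36, is smaller than that of H9-C9, 0.47. The new bond to hydrogen has an H9-O7 bond order of 0.35 at the transition state. Around the rest of the ring we find a C9-C1 bond order of 1.37, an O4-C6 bond order of 1.50 and a C6-O7 bond order of 1.45.

On the travelling hydrogen we set 0.14 e on H9 at the reactant end of the path beside 0.28 e on H9 at the transition state. On the ester oxygen we set -0.34 e on O4 at the reactant end of the path beside -0.46 e on O4 at the transition state.

How far has each bond come? Bond by bond, H9-O7 has covered 44% of the way to its product bond order, H9-C9 has covered 52% of the way to its product bond order, and C1-O4 has covered 61% of the way to its product bond order. Over the set, the three forming and breaking bonds have made 52% of their change in bond order on average. The blind forecast that the transition state would be late does not hold: the transition state is central.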